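`C=[C:8]([C:7](O)=[O:1])[CH:2](O)O`

Student: I have a barrier for this rearrangement at the level of the geometry; how much does the number move when the level changes?

Begin with the bonds. C2-O1 forms and C2-C8 breaks; those are the two bonds made and lost as drawn. In the reactant `C=[C:8]([C:7](O)=[O:1])[CH:2](O)O`, C8 carries three things: a terminal methylene group, the acid carbon C7, and C2, the carbon that bears two hydroxyl groups and one hydrogen. O1 is the doubly bonded oxygen on C7. In the product `C=[C:8]=[C:7](O)[O:1][CH:2](O)O`, C2 has left C8 and is attached to O1. C7-O1 drops to a single bond, and C7-C8 rises to a double bond, so C8 now holds two double bonds, one to the methylene carbon and one to C7. The whole reaction is `C=[C:8]([C:7](O)=[O:1])[CH:2](O)O>>C=[C:8]=[C:7](O)[O:1][CH:2](O)O`.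

Count the atoms that take part: C2, C8, C7 and O1. At the saddle point these reacting atoms form a ring of four atoms, with C2 passing from one end of the chain C8, C7, O1 to the other.

Now the questions. How high is the barrier of such a shift? And what does each level make of it? The saddle point and the minima on both sides were optimised at B3LYP-D3(BJ)/def2-SVP; every other level is a single point on those geometries. One convention comes ahead of any number: energies are given in electronic energy at B3LYP-D3(BJ)/def2-SVP in the gas phase, unless something else is named, and a barrier is counted from the minimum at the reactant end of the path.

Take the geometry's own level to start with, for both the climb and the energy of reaction. The calculation gives a barrier in electronic energy above the minimum at the reactant end of the path at B3LYP-D3(BJ)/def2-SVP in the gas phase that comes to 73.5 kcal/mol. For the product end it gives a 43.3 kcal/mol reaction energy in electronic energy between the minima at the two ends of the path at B3LYP-D3(BJ)/def2-SVP in the gas phase.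

What does the dispersion term contribute? Leaving it out, the calculation gives a barrier in electronic energy above the minimum at the reactant end of the path at B3LYP/def2-SVP//B3LYP-D3(BJ)/def2-SVP in the gas phase that comes to 73.2 kcal/mol. Stated as a difference, at B3LYP-D3(BJ)/def2-SVP, in electronic energy, the D3(BJ) dispersion term moves the barrier, counted from the minimum at the reactant end of the path, by 0.3 kcal/mol, which counts as about the same.

Next come the two levels with the other basis set. At the first of them the calculation gives a barrier in electronic energy above the minimum at the reactant end of the path at M06-2X/def2-TZVP//B3LYP-D3(BJ)/def2-SVP in the gas phase that comes to 77.5 kcal/mol, beside a 40.1 kcal/mol reaction energy in electronic energy between the minima at the two ends of the path at M06-2X/def2-TZVP//B3LYP-D3(BJ)/def2-SVP in the gas phase. Against the geometry's own level, going from B3LYP-D3(BJ)/def2-SVP to M06-2X/def2-TZVP//B3LYP-D3(BJ)/def2-SVP, in electronic energy in the gas phase, raises the barrier, counted from the minimum at the reactant end of the path, by 4.0 kcal/mol.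

At the remaining level the calculation gives a barrier in electronic energy above the minimum at the reactant end of the path at ωB97M-V/def2-TZVP//B3LYP-D3(BJ)/def2-SVP in the gas phase that comes to 76.1 kcal/mol, beside a 43.0 kcal/mol reaction energy in electronic energy between the minima at the two ends of the path at ωB97M-V/def2-TZVP//B3LYP-D3(BJ)/def2-SVP in the gas phase. For this level, going from B3LYP-D3(BJ)/def2-SVP to ωB97M-V/def2-TZVP//B3LYP-D3(BJ)/def2-SVP, in electronic energy in the gas phase, raises the barrier, counted from the minimum at the reactant end of the path, by 2.7 kcal/mol.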